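`C1CCC([N+:5]#[C-:1])C1.C[c:11]1[n:2][n:8][c:6](C)[n:3][n:9]1`

Start with what sits where. On the isocyanide, C1 is the end carbon, bonded to N5 alone, and N5 carries a cyclopentyl ring. The other molecule is a six-membered ring of four nitrogens and two carbons. C11 and C6 each carry a methyl group; C11 sits between N2 and N9, and C6 sits between N8 and N3.

The step as drawn is `C1CCC([N+:5]#[C-:1])C1.C[c:11]1[n:2][n:8][c:6](C)[n:3][n:9]1>>C[C@@:11]12/[C:1](=[N:5]\C3CCCC3)[C@@:6](C)([N:8]=[N:2]1)[N:3]=[N:9]2`.

As drawn, from left to right, this step is a [4+1] cycloaddition of an isocyanide to a 1,2,4,5-tetrazine.

Two bonds form, C1-C11 and C1-C6, so C1 becomes a one-atom bridge across the ring. N8-N2 and N9-N3 each rise to a double bond, and C1-N5 is drawn as a double bond in the product.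

The forecaster reasoned that the four ring nitrogens would draw density away from C11 and C6. It reasoned that C1 should seek out those carbons, giving its lone pair to one and accepting into its empty orbital from the other. The forecaster expected the two methyl groups to blunt those carbons mildly. The forecaster expected the two new carbon-carbon bonds to outweigh the lost ring stabilization and the cost of the bicyclic frame. That should leave the step clearly downhill.

How high is the climb? The level is ωB97M-V/def2-TZVP//B3LYP-D3(BJ)/def2-SVP in the gas phase and the energies are given in electronic energy, unless something else is named; a barrier is counted from the separated molecules. The calculation gives a 17.1 kcal/mol barrier in electronic energy above the separated molecules at ωB97M-V/def2-TZVP//B3LYP-D3(BJ)/def2-SVP in the gas phase. The blind forecast of 20.0 kcal/mol for the barrier in electronic energy above the separated molecules at ωB97M-V/def2-TZVP//B3LYP-D3(BJ)/def2-SVP in the gas phase lies 2.9 kcal/mol over the calculated value.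

All the figures that come next belong to that one saddle point. The next entry is an 18.2 kcal/mol barrier in electronic energy with zero-point energy above the separated molecules at ωB97M-V/def2-TZVP//B3LYP-D3(BJ)/def2-SVP in the gas phase.

The enthalpy of activation is the heat content of the saddle point minus that of the separated molecules, with vibrational and thermal energy included. For this step that quantity appears as a 17.6 kcal/mol barrier in enthalpy above the separated molecules at ωB97M-V/def2-TZVP//B3LYP-D3(BJ)/def2-SVP in the gas phase.

Free energy enters with a 31.2 kcal/mol barrier in free energy (harmonic, 1 atm) above the separated molecules at ωB97M-V/def2-TZVP//B3LYP-D3(BJ)/def2-SVP in the gas phase. Treating the low modes separately yields a 31.9 kcal/mol barrier in free energy (low modes after Grimme, 1 atm) above the separated molecules at ωB97M-V/def2-TZVP//B3LYP-D3(BJ)/def2-SVP in the gas phase. The choice of standard state then leaves a 29.3 kcal/mol barrier in free energy (harmonic, 1 M) above the separated molecules at ωB97M-V/def2-TZVP//B3LYP-D3(BJ)/def2-SVP in the gas phase. Its partner is a 30.0 kcal/mol barrier in free energy (low modes after Grimme, 1 M) above the separated molecules at ωB97M-V/def2-TZVP//B3LYP-D3(BJ)/def2-SVP in the gas phase.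

Now to where the step leads. The path ends show a reaction energy of 4.7 kcal/mol in electronic energy between the minima at the two ends of the path at ωB97M-V/def2-TZVP//B3LYP-D3(BJ)/def2-SVP in the gas phase. The same two minima have a reaction energy of 7.3 kcal/mol in electronic energy between the minima at the two ends of the path at B3LYP-D3(BJ)/def2-SVP in the gas phase. The step as a whole comes to a reaction energy of -7.1 kcal/mol in electronic energy between the separate, relaxed molecules of the two sides at ωB97M-V/def2-TZVP//B3LYP-D3(BJ)/def2-SVP in the gas phase. The blind forecast of -20.0 kcal/mol for the reaction energy in electronic energy between the separate, relaxed molecules of the two sides at ωB97M-V/def2-TZVP//B3LYP-D3(BJ)/def2-SVP in the gas phase lies 12.9 kcal/mol under the calculated value.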